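`C[CH:7](C)[N@H+:9](N)/C=[C-:3]/N`

C7-C3 forms and C7-N9 breaks in this reaction: `C[CH:7](C)[N@H+:9](N)/C=[C-:3]/N>>C[CH:7](C)/[C:3](N)=C\[NH:9]N`. The steps classed with this one are steps that start from one molecule, taken from a public data set and computed anew; they share one pattern of bonds with it: a carbon-carbon bond forms and a carbon-nitrogen bond breaks. Of a structure only the changing bonds, and which of them have an atom in common, decide on membership; 10 non-hydrogen atoms is the largest member's size. The reactant is one neutral molecule that carries two opposite formal charges. The plus charge stands on N9, a nitrogen with four bonds: one to a hydrogen, one to an amino group, one to C7 and one to a vinyl carbon that bears a single hydrogen. The minus charge stands on C3, the other end of that carbon-carbon double bond, which holds an amino group and no hydrogen. C7 is the central carbon of an isopropyl group: it bears two methyl groups and one hydrogen, and its fourth bond goes to N9. N9 and C3 are linked through the one unlabelled vinyl carbon, so they stand two bonds apart. Both bond changes happen at C7, the atom the two bonds share. In the product both formal charges are gone. C3 now bears the isopropyl group beside its amino group, and N9, neutral with three bonds, bears its hydrogen, its amino group and the vinyl carbon. The two barriers told here count from the minimum at the reactant end of the path; in this class one molecule passes through the saddle point; all at B3LYP-D3(BJ)/def2-SVP in the gas phase, the geometries and harmonic frequencies too. Vibrations keep half a quantum each even at absolute zero: the zero-point energy; its change on the way to the saddle point goes into the barrier. For this step the calculation gives 38.9 kcal/mol in electronic energy and 36.3 kcal/mol with zero-point energy: its correction is -2.6 kcal/mol. Counted over 135 of the class's steps, the correction has a median of -1.7 kcal/mol; the middle four fifths reach from -2.8 kcal/mol to -1.0 kcal/mol; the step told here lies inside that range. Taking 1.7 kcal/mol off the electronic barrier of each of these steps gave the one with zero-point energy to within 1.1 kcal/mol in at least four cases in five: the margin to keep. Tried on this step: 38.9 kcal/mol with 1.7 kcal/mol taken off comes to 37.2 kcal/mol; the calculation gives 36.3 kcal/mol: 0.9 kcal/mol off, inside the margin.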